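Read as drawn, the methoxy member of this pair is `CC(C)/[CH:5]=[S+:1]/[O-:6].CO[C:3](C)=[CH2:7]>>CO[C@@:3]1(C)[C@@H:5](C(C)C)[S:1][O:6][CH2:7]1`, and the trifluoromethyl member is `CC(C)/[CH:5]=[S+:1]/[O-:6].C[C:3](C(F)(F)F)=[CH2:7]>>CC(C)[C@H:5]1[S:1][O:6][CH2:7][C@@:3]1(C)C(F)(F)F`. The dipole `CC(C)/[CH:5]=[S+:1]/[O-:6]` is common to both: an isopropyl group stands on C5, S1 is the middle atom and O6 is the other end. The alkene has a bare methylene end, C7, and its other carbon, C3, bears a methyl group and the group that varies. Two bonds form in the same step, C5-C3 and O6-C7, and the drawn product is a ring of five atoms: C3, C5, S1, O6 and C7. The methoxy group and the trifluoromethyl group thus stand directly on an atom that gains a bond, and C3 is bonded to C7, the atom that gains the other new bond. The discussion is confined to this one exchange at this one position.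

What does the exchange do to the barrier? At which of the two new bonds do the transition states differ, and do the charges on the alkene carbons differ as well? Where does each member end?

Here the level is ωB97M-V/def2-TZVP//B3LYP-D3(BJ)/def2-SVP in the gas phase, energies are told in electronic energy and a barrier is measured from the separated molecules, save where something else is named. For the exchange of the group on C3, going from the methoxy member to the trifluoromethyl member lowers the barrier in electronic energy above the separated molecules at ωB97M-V/def2-TZVP//B3LYP-D3(BJ)/def2-SVP in the gas phase by 8.1 kcal/mol, from 29.1 kcal/mol to 21.0 kcal/mol.

The two transition states come next. By bond order is meant the Wiberg bond order in the IAO basis, by charge the IAO charge, at B3LYP-D3(BJ)/def2-SVP. As to the place on the path, the transition state is early in both members. The varied group stands on C3. The bond to ask about next is C5-C3. How long is it in each member? In the optimised structures, C5-C3 at the transition state of the methoxy member, 2.21 Å, is shorter than that bond at the transition state of the trifluoromethyl member, 2.33 Å. The other new bond reaches the methylene end of the alkene, and the same question applies there. For this second bond, O6-C7 at the transition state of the trifluoromethyl member, 1.99 Å, is shorter than that bond at the transition state of the methoxy member, 2.07 Å.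

Turning from distances to charges, the atom that carries the varied group comes up again. How is C3 charged in each member? The calculation finds that the charge on C3 at the transition state of the methoxy member, 0.17 e, is more positive than that at the transition state of the trifluoromethyl member, -0.10 e. At its partner in the alkene, the charge on C7 at the transition state of the methoxy member, -0.24 e, is more negative than that at the transition state of the trifluoromethyl member, -0.16 e. For the two end atoms of the dipole, the two members are about the same in the charge on C5 and the charge on O6, all at the transition state.

Where does the step end? For the drawn products, the reaction energy in electronic energy between the separate, relaxed molecules of the two sides at ωB97M-V/def2-TZVP//B3LYP-D3(BJ)/def2-SVP in the gas phase for the trifluoromethyl member, -30.8 kcal/mol, is lower than that for the methoxy member, -26.5 kcal/mol.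

And does the O6-C7 distance at the transition state go with the barrier in this pair?

In this pair the lower barrier in electronic energy above the separated molecules at ωB97M-V/def2-TZVP//B3LYP-D3(BJ)/def2-SVP in the gas phase goes with the shorter O6-C7 distance at the transition state.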